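Reading the structures first, as a note for later: `CCC[C:2]1=[CH:4][C@H:11]2[CH2:3][CH2:9][C@@H:6]1[C:10](C#N)=[C:7]2C#N>>CCC[c:2]1[cH:4][cH:11][c:7](C#N)[c:10](C#N)[cH:6]1.[CH2:3]=[CH2:9]`. The reactant is a bicycle with two bridgehead carbons, C6 and C11, each carrying one hydrogen. Three two-carbon bridges join them: C2 and C4, drawn with a double bond; C7 and C10, also drawn with a double bond; and the saturated bridge of C3 and C9, two methylene groups. The propyl chain stands on C2, which is bonded to the bridgehead C6. C4 carries a hydrogen and is bonded to the other bridgehead, C11. The cyano groups stand one each on C7 and C10, with C7 bonded to C11 and C10 bonded to C6. Every ring of the bicycle has six members, and no atom carries a formal charge.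

The product side holds two molecules: a six-membered carbon ring bearing the propyl chain and both cyano groups, and ethene. The saturated bridge leaves, then. C11-C3 and C6-C9 break, and C9-C3 rises to a double bond, which gives the ethene. Two bonds break and, as drawn, none forms. Each bridgehead is left with two ring neighbours and its hydrogen. Going round the product ring, the carbons run C2, C4, C11, C7, C10, C6, so C7 lies across the ring from C2. No hydrogen changes its carbon: C4, C6 and C11 hold one each on both sides. C11-C4, C11-C7, C2-C6 and C6-C10, drawn single in the reactant, gain double-bond character. The drawn double bonds C4-C2 and C10-C7 end as bonds of the product ring.

How high is the saddle point for this loss of the bridge?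

Each number in a solvent rests on single points at the gas-phase geometries, in electronic energy at B3LYP-D3(BJ)/def2-SVP, and is set against the gas phase; the barrier is counted from the minimum at the reactant end of the path; up to 0.5 kcal/mol counts as about the same. The calculation gives a barrier of 31.4 kcal/mol in the gas phase. For acetonitrile, the conductor-like model lowers the barrier by 1.3 kcal/mol; SMD lowers it by 0.6 kcal/mol. For toluene, the conductor-like model lowers the barrier by 0.7 kcal/mol; SMD raises it by 0.1 kcal/mol: the second counts as about the same as in the gas phase. Of the two solvents in the conductor-like model, acetonitrile gives the lower barrier, by 0.6 kcal/mol. The charges are IAO charges. The labelled atoms are the six carbons C2, C4, C6, C7, C10 and C11 of the ring that carries the propyl chain and the cyano groups, and the two methylene carbons C3 and C9; at them C11-C3 and C6-C9 break, C9-C3 rises to a double bond, C11-C4, C11-C7, C2-C6 and C6-C10 gain double-bond character, and C4-C2 and C10-C7 end as bonds of the product ring. Signs aside, the labelled atoms bear about as much charge at the transition state as at the reactant end of the path. Take 100 steps computed alike whose labelled atoms bear about as much charge, signs aside, at the transition state: acetonitrile in the conductor-like model lowers the barrier in 46 of them, leaves it about the same in 36 and raises it in 18; this step is among the 46 with the lower barrier; in SMD acetonitrile lowers this step's barrier.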